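In `C/[C:3](=[N:1]\C1CC1)[N-:9][N+:2]#[C:6]c1ccc(Cl)cc1>>C[c:3]1[n:1](C2CC2)[c:6](-c2ccc(Cl)cc2)[n:2][n:9]1`, the bond that has to be made is C6-N1, and the drawing shows none that has to be broken. The step drawn here, read from left to right, is a ring closure of an N-imidoyl nitrile imine to a 4H-1,2,4-triazole. C6 carries the chlorophenyl ring and is triply bonded to N2, which bears the positive formal charge. N1 carries the cyclopropyl group and is doubly bonded to C3, which carries the methyl group. N9, with the negative formal charge, links C3 to N2, so the chain N1, C3, N9, N2, C6 can close on itself. The product has a five-membered ring.

How close are C6 and N1 at the transition state, and how far has their bond come there? Bond orders are Wiberg bond orders in the IAO basis and charges are IAO charges, at B3LYP-D3(BJ)/def2-SVP. The optimised transition state has C6-N1 at 2.44 Å at the transition state, against C6-N1 at 1.39 Å at the product end of the path. C6-N1 has made 13% of its change in bond order at the transition state, with a C6-N1 bond order of 0.20. This is an early transition state.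

What of the other bonds around the ring? Along the path, the computed order goes up for N9-C3 and down for C6-N2 and C3-N1. The transition state has an N9-C3 bond order of 1.15 at the transition state, a C6-N2 bond order of 2.17 and a C3-N1 bond order of 1.69.

What happens to the charges on the two atoms that join? The carbon end has 0.08 e on C6 at the reactant end of the path and 0.13 e on C6 at the transition state. The nitrogen end has -0.36 e on N1 at the reactant end of the path and -0.34 e on N1 at the transition state.

How high is the climb to this point, and where does the step end? Unless the sentence names something else, read every energy as electronic energy at ωB97M-V/def2-TZVP on geometries from B3LYP-D3(BJ)/def2-SVP in the gas phase and every barrier as measured from the reactant at its lowest located minimum. The calculation gives a 4.2 kcal/mol barrier above the reactant at its lowest located minimum, in electronic energy at ωB97M-V/def2-TZVP//B3LYP-D3(BJ)/def2-SVP in the gas phase. The step ends with a reaction energy of -62.6 kcal/mol between the reactant and the product, each at its lowest located minimum, in electronic energy at ωB97M-V/def2-TZVP//B3LYP-D3(BJ)/def2-SVP in the gas phase.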